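In the reactant of `C[B:2](C)[CH2:3][C:9](c1cc(F)cc(F)c1)=[O:5]>>C[B:2](C)[O:5][C:9](c1cc(F)cc(F)c1)=[CH2:3]`, the boron atom B2 carries two methyl groups and the methylene carbon C3. C3 bears two hydrogens and is bonded on its other side to the carbonyl carbon C9. C9 holds the oxygen O5 by a double bond and carries an aryl ring, a phenyl ring with a fluorine at each of its two meta positions. As drawn, from left to right, this step is a 1,3-shift of boron from carbon to oxygen in an alpha-boryl ketone. Reactant and product are isomers, each a single neutral molecule with no formal charge on any atom. In the reactant, B2 has three bonds, all to carbon, and O5 has its double bond to C9 as its sole bond. The four atoms B2, C3, C9 and O5 form an open chain, with B2 and O5 at its two ends. All the bond changes lie within this chain. The B2-O5 bond forms and the B2-C3 bond breaks. The C3-C9 bond rises to a double bond, and the C9-O5 bond drops to a single bond. The two methyl groups remain on B2, and the aryl ring, with both fluorines, remains on C9; these groups hold the same bonds on both sides of the arrow. In the product `[CH2:3]=[C:9]([O:5][B:2](C)C)c1cc(F)cc(F)c1`, B2 again has three bonds, now two to carbon and one to O5. O5 now links B2 and C9 through two single bonds. C9 now bears O5, the aryl ring and the double bond to C3, and C3 is a terminal methylene group bearing its two hydrogens. Both barriers count from the reactant at its lowest located minimum, at B3LYP-D3(BJ)/def2-SVP in the gas phase, with geometries and harmonic frequencies of that level; in this class one molecule passes through the saddle point. Vibrations keep half a quantum each even at absolute zero: the zero-point energy; its change on the way to the saddle point goes into the barrier. The barrier goes from 10.1 kcal/mol in electronic energy to 10.0 kcal/mol with zero-point energy: by -0.1 kcal/mol. Four in five of 59 counted reactions of the class show a correction from -2.0 kcal/mol to -0.1 kcal/mol, median -0.8 kcal/mol. A margin of 1.2 kcal/mol around the electronic barrier less 0.8 kcal/mol took in at least four in five of these reactions: keep it for a further reaction. 10.1 kcal/mol less 0.8 kcal/mol leaves 9.3 kcal/mol; computed: 10.0 kcal/mol; the gap, 0.7 kcal/mol, lies inside the margin.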